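If I keep the same structures and only change the level of theory, what becomes of the barrier for this azide and this alkyne?

Start with the ring of atoms in which the bonds change, and read it from the reaction as drawn: `CC[N:1]=[N+:4]=[N-:8].c1ccc(C[C:2]#[CH:5])nc1>>CC[n:1]1[n:4][n:8][cH:5][c:2]1Cc1ccccn1`. At the saddle point the reacting atoms form a ring of five atoms: N1, N4, N8, C5 and C2.

On the left, N1 carries the ethyl group and heads the chain N1, N4, N8, with a formal plus charge on N4 and a formal minus charge on N8. In the other molecule, C5 is the end of the triple bond and carries a hydrogen, while C2 carries the methylene group that leads to the pyridine ring. Two bonds form: N1-C2 and N8-C5. Read the right side and you can see where the substituents end up: the ethyl group on N1 and the methylene group on C2 stand on neighbouring ring atoms, and the hydrogen stays on C5, now bonded to N8.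

The step drawn here, read from left to right, is a 1,3-dipolar cycloaddition of an azide to an alkyne.

The geometries belong to one level: the saddle point and the minima on both sides were optimised at B3LYP-D3(BJ)/def2-SVP. Every other level in this account is a single point on those geometries, so the atoms stay where they are and only the energy is worked out anew.

Two things are open. How high is the barrier at each level? And how far does its value differ from one level to the next? Unless the sentence names something else, read every energy as electronic energy at B3LYP-D3(BJ)/def2-SVP in the gas phase and every barrier as measured from the separated molecules.

Begin with the differences, taking the other levels one at a time on these same structures. Set against B3LYP-D3(BJ)/def2-SVP, B3LYP/6-31G(d)//B3LYP-D3(BJ)/def2-SVP raises the barrier, counted from the separated molecules, by 7.8 kcal/mol; both barriers are in electronic energy in the gas phase. Next in line, set against B3LYP-D3(BJ)/def2-SVP, M06-2X/6-311+G(d,p)//B3LYP-D3(BJ)/def2-SVP raises the barrier, counted from the separated molecules, by 6.5 kcal/mol; both barriers are in electronic energy in the gas phase. Last in the row, set against B3LYP-D3(BJ)/def2-SVP, PBE0-D3(BJ)/def2-SVP//B3LYP-D3(BJ)/def2-SVP moves the barrier, counted from the separated molecules, by 0.1 kcal/mol: the two values count as about the same; both barriers are in electronic energy in the gas phase.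

Now to the barriers themselves, with the geometry's own level at the head of the row. Level after level on the same structures (the saddle point and the minima on both sides, from B3LYP-D3(BJ)/def2-SVP), the barrier in electronic energy above the separated molecules in the gas phase reads 10.9 kcal/mol at B3LYP-D3(BJ)/def2-SVP, 18.7 kcal/mol at B3LYP/6-31G(d), 17.4 kcal/mol at M06-2X/6-311+G(d,p) and 11.0 kcal/mol at PBE0-D3(BJ)/def2-SVP.

What about the other end of the path: what energy separates the two sides at each of these levels? The geometry's own level comes to a reaction energy of -77.9 kcal/mol between the separate, relaxed molecules of the two sides, in electronic energy at B3LYP-D3(BJ)/def2-SVP in the gas phase. Next in line stands a reaction energy of -70.5 kcal/mol between the separate, relaxed molecules of the two sides, in electronic energy at B3LYP/6-31G(d)//B3LYP-D3(BJ)/def2-SVP in the gas phase. Then comes a reaction energy of -77.1 kcal/mol between the separate, relaxed molecules of the two sides, in electronic energy at M06-2X/6-311+G(d,p)//B3LYP-D3(BJ)/def2-SVP in the gas phase. The row closes with a reaction energy of -87.0 kcal/mol between the separate, relaxed molecules of the two sides, in electronic energy at PBE0-D3(BJ)/def2-SVP//B3LYP-D3(BJ)/def2-SVP in the gas phase.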